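Start with the groups on the reacting atoms. The nitrone `C/[N+:6]([O-:8])=[CH:2]/c1ccccc1F` has a formal positive charge on N6 and a formal negative charge on O8. N6 carries a methyl group. C2, joined to N6 by a double bond, carries a hydrogen and a phenyl ring with a fluorine next to the point of attachment. The alkyne `CS[C:4]#[C:5]C` has a triple bond between C4 and C5. C4 bears a methylthio group and C5 bears a methyl group.

Which atom goes to which? The ends C2 and O8 can meet the two alkyne carbons in two ways. In `C/[N+:6]([O-:8])=[CH:2]/c1ccccc1F.CS[C:4]#[C:5]C>>CS[C:4]1=[C:5](C)[O:8][N:6](C)[C@@H:2]1c1ccccc1F`, C2-C4 forms and O8-C5 forms: this is the methylthio-bearing carbon at carbon path. In `C/[N+:6]([O-:8])=[CH:2]/c1ccccc1F.CS[C:4]#[C:5]C>>CS[C:4]1=[C:5](C)[C@H:2](c2ccccc2F)[N:6](C)[O:8]1`, C2-C5 forms and O8-C4 forms: this is the methylthio-bearing carbon at oxygen path. Either way, C2-N6 drops to a single bond and C4-C5 drops to a double bond. Each product is drawn with a ring of five atoms that holds C2, N6, O8 and both former alkyne carbons.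

What could be said of this fork before any calculation? The forecaster reasoned that the sulfur would make the alkyne the electron-rich partner. It reasoned that the occupied orbital of the alkyne would have its largest amplitude on C5 and that C4 would be the more positively polarised end. The forecaster expected that the empty orbital of the nitrone would be largest on C2 and that O8 would be the nucleophilic end. The forecaster reasoned that matching these ends would put C2 onto C5 and O8 onto C4. It judged that the other path would join mismatched ends. The forecaster expected that the methylthio-bearing carbon at oxygen path would have the lower barrier. The forecaster thought that sulfur would be a weaker donor than oxygen and that the gap would be clear but not large.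

What follows is electronic energy at ωB97M-V/def2-TZVP on geometries from B3LYP-D3(BJ)/def2-SVP in the gas phase, with each barrier counted from the separated molecules, wherever nothing else is named. On the order of the two barriers, the blind forecast that the methylthio-bearing carbon at oxygen path would have the lower barrier does not hold: the barrier in electronic energy above the separated molecules at ωB97M-V/def2-TZVP//B3LYP-D3(BJ)/def2-SVP in the gas phase on the methylthio-bearing carbon at oxygen path, 16.3 kcal/mol, is higher than that on the methylthio-bearing carbon at carbon path, 13.0 kcal/mol. The blind forecast of 3.0 kcal/mol for the gap by which the methylthio-bearing carbon at oxygen path would lie below the other, both barriers taken in electronic energy above the separated molecules at ωB97M-V/def2-TZVP//B3LYP-D3(BJ)/def2-SVP in the gas phase, came out 6.3 kcal/mol too large.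

Now to the saddle points, where the reacting atoms form a ring of five atoms on each path. How far have the new bonds come there? The bond orders are of Wiberg's kind, in the IAO basis, at B3LYP-D3(BJ)/def2-SVP. On the path that joins C2 to C4, the optimised structure shows C2-C4 at 2.25 Å and O8-C5 at 2.03 Å at the transition state of the methylthio-bearing carbon at carbon path. C2-C4 has made 31% of its change in bond order, and O8-C5 has made 32% of its change in bond order.

The path that joins C2 to C5 comes next, with C2-C5 at 2.15 Å and O8-C4 at 2.17 Å at the transition state of the methylthio-bearing carbon at oxygen path. C2-C5 has made 37% of its change in bond order, and O8-C4 has made 29% of its change in bond order.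

Where do these saddle points stand along their paths? The transition state is early in both paths.

With both structures in view, the fork can be settled. The methylthio-bearing carbon at carbon path is favoured over the methylthio-bearing carbon at oxygen path, of the paths computed. In numbers, the barrier in electronic energy above the separated molecules at ωB97M-V/def2-TZVP//B3LYP-D3(BJ)/def2-SVP in the gas phase of the methylthio-bearing carbon at carbon path lies 3.3 kcal/mol below that of the methylthio-bearing carbon at oxygen path.

What of the two products? The reaction energy in electronic energy between the separate, relaxed molecules of the two sides at ωB97M-V/def2-TZVP//B3LYP-D3(BJ)/def2-SVP in the gas phase on the methylthio-bearing carbon at carbon path, -49.4 kcal/mol, is lower than that on the methylthio-bearing carbon at oxygen path, -46.9 kcal/mol.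

And the barriers at the level of the geometries? The barrier in electronic energy above the separated molecules at B3LYP-D3(BJ)/def2-SVP in the gas phase on the methylthio-bearing carbon at oxygen path, 11.1 kcal/mol, is higher than that on the methylthio-bearing carbon at carbon path, 8.8 kcal/mol.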